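Question: how does the ring of `CC1CNC(N)=C1N` open to `C=[NH+]/C(N)=C(/N)[CH-]C`, how high is the barrier, and where on the path does the transition state lie?

Start with the structures as drawn. The reactant, with labels `C[CH:7]1[C:1](N)=[C:3](N)[NH:6][CH2:4]1`, is a ring of five atoms. C7 carries a methyl group and is joined to C1 and to the methylene carbon C4. C1 and C3 share the ring's double bond, and each of them carries an amino group. C3 is joined to the ring nitrogen N6, which bears one hydrogen and is in turn joined to C4. In the product, `C[CH-:7]/[C:1](N)=[C:3](/N)[NH+:6]=[CH2:4]`, C7-C4 breaks and no new bond takes its place. The chain stays in one piece through C1, C3 and N6. As drawn, C7 ends with a formal negative charge, N6 ends with a formal positive charge, and C4-N6 rises to a double bond.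

What would one expect from this alone? The forecaster reasoned that the electron pair of the breaking bond would go to C7 while C4 would become the carbon of an iminium group. It thought that such a separation of charge should be costly in the gas phase. The forecaster argued that the lone pair of N6 and the amino group on C3 would support the positive end, and that the negative charge would spread into the double bond next to it. It reasoned that the amino group on C1 and the methyl group on C7 should make the negative end less comfortable. The forecaster concluded that the barrier would be high and that the transition state should look like the open chain. With a single bond breaking and no second event, the path was expected to run smoothly without a pause.

Now follow the path from the ring to the open chain. Two conventions come before the numbers: the level is B3LYP-D3(BJ)/def2-SVP in the gas phase and the energies are given in electronic energy, unless something else is named; a barrier is counted from the minimum at the reactant end of the path. Also, bond orders are Wiberg bond orders in the IAO basis.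

The thing to watch throughout is the gap between C7 and C4. The calculation gives a point on the way up: 24% into the stretch of the path in which the bonds change, the electronic energy at B3LYP-D3(BJ)/def2-SVP in the gas phase stands at 37.1 kcal/mol above the minimum at the reactant end of the path; C7-C4 is 2.03 Å long (bond order 0.78).

Where does the top lie? According to the calculation, the transition state lies at 54% of the stretch of the path in which the bonds change. The climb to it comes out as a barrier of 48.3 kcal/mol in electronic energy above the minimum at the reactant end of the path at B3LYP-D3(BJ)/def2-SVP in the gas phase. On the same geometries the second method gives a barrier of 56.2 kcal/mol in electronic energy above the minimum at the reactant end of the path at ωB97M-V/def2-TZVP//B3LYP-D3(BJ)/def2-SVP in the gas phase.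

Beyond the top, look again at the same pair of atoms and at the energy of the open chain. The calculation gives this point on the product side: 75% into the stretch of the path in which the bonds change, the electronic energy at B3LYP-D3(BJ)/def2-SVP in the gas phase stands at 46.1 kcal/mol above the minimum at the reactant end of the path; C7-C4 is 2.81 Å long (bond order 0.24).

It remains to set the three answers against what was said from the structures. On the height of the barrier: the blind forecast of 45.0 kcal/mol for the barrier in electronic energy above the minimum at the reactant end of the path at B3LYP-D3(BJ)/def2-SVP in the gas phase came out 3.3 kcal/mol too low. On the place of the transition state: the blind forecast that the transition state would be late holds: judged by how far the bond changes have come, the transition state is late. On the course of the path: the forecast that the path would run in one stage holds: along the path the bonds change in one stage.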